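`C/[CH:6]=[N+:7](/C)[O-:4].c1coc(C[C:1]#[CH:2])n1>>C[C@H:6]1[N:7](C)[O:4][CH:2]=[C:1]1Cc1ncco1`

`C/[CH:6]=[N+:7](/C)[O-:4].FC(F)(F)OC[C:1]#[CH:2]>>C[C@H:6]1[N:7](C)[O:4][CH:2]=[C:1]1COC(F)(F)F`

Taken from left to right as drawn, the one reaction is a 1,3-dipolar cycloaddition of a nitrone to an alkyne and so is the other.

The one change between the two structures is the group attached to the methylene carbon of the alkyne: an oxazol-2-yl ring, bonded through its carbon between oxygen and nitrogen, in the oxazol-2-yl member, and a trifluoromethoxy group, bonded through its oxygen, in the trifluoromethoxy member. On the left-hand side of each reaction stand two molecules: the nitrone, with C6 bonded to N7 and N7 to O4, and the alkyne, with C2 at its end and the methylene carbon on C1. On the right-hand side stands one molecule with a ring of five atoms: C6, N7, O4, C2 and C1. In both reactions two bonds form, C6-C1 and O4-C2. C6-N7 drops to a single bond, C1-C2 is triple on the left-hand side and double on the right-hand side, and the formal charges on N7 and O4 are gone. On each side the changed group is separated from C1 by the methylene carbon alone.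

Both reaction energies are defined alike: the difference between the separate, relaxed molecules of the two sides, with the left-hand side subtracted; a difference of 1.0 kcal/mol or less is too close to call; above that, the lower reaction energy is the more negative or less positive one; the level B3LYP-D3(BJ)/def2-SVP and the gas phase are common to the four reaction energies; the same structures, optimised at B3LYP-D3(BJ)/def2-SVP, are used for both kinds of energy, and the harmonic frequencies come from that level; in the free energies the temperature is 298.15 K and each molecule is an ideal gas at 1 atm; where two molecules become one, the free motion of two is traded for vibration in one, and the entropy so lost puts the reaction energy in free energy above the electronic one. In electronic energy, -50.3 kcal/mol is computed as the reaction energy of the oxazol-2-yl member, -53.1 kcal/mol as that of the trifluoromethoxy member; the trifluoromethoxy member's reaction energy is the lower of the two, by 2.8 kcal/mol. The reaction energies in free energy are -32.4 kcal/mol (the oxazol-2-yl member) and -34.8 kcal/mol (the trifluoromethoxy member); the difference comes to 2.4 kcal/mol, and the lower value belongs to the trifluoromethoxy member. The difference, the trifluoromethoxy member's reaction energy less the oxazol-2-yl member's, is itself a reaction energy: that of a formal exchange, the trifluoromethoxy member's reaction run forwards and the oxazol-2-yl member's run backwards. As the kind of energy changes, the oxazol-2-yl member's reaction energy shifts by +17.9 kcal/mol, the trifluoromethoxy member's by +18.3 kcal/mol; the difference between the two changes by 0.4 kcal/mol, from -2.8 kcal/mol to -2.4 kcal/mol. The count for this class covers 299 pairs built from 305 reactions: one reaction energy shifts by 16.8 kcal/mol and a pair's difference by 0.5 kcal/mol (median sizes); in eight pairs out of ten the difference changes by 1.1 kcal/mol at most; a lower member can be named in electronic energy in 191 pairs: in free energy the same member is lower in 175, the other in none, and the call is too close in 16; that count includes this pair. In the case of one more pair from this class, take the difference as it stands in electronic energy and use that value in free energy: eight pairs out of ten stay within 1.1 kcal/mol; of the 191 ranked pairs the ranking survives in 175; one reaction energy alone shifts by 16.8 kcal/mol in the median, at least double the 0.5 kcal/mol of a difference; the 1.1 kcal/mol reflects how the differences scatter, not how accurate the harmonic treatment is. Held against that rule, this pair's difference changes by 0.4 kcal/mol, within the rule's 1.1 kcal/mol; the trifluoromethoxy member stays the lower member, in electronic energy and in free energy.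

How often such an estimate holds was counted on some computed cases of the class; for further cases it may hold less often.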